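For `C=C(C)N(C)[N:6]=[C:7]=N.[CH4:5]>>[H]/N=[C:7](\[NH:6]N(C)C(=C)C)[CH3:5]`, the bonds C5-C7 and N6-H5 have to be made and the bond C5-H5 has to be broken: how high is the barrier of this step, how does that figure depend on the kind of calculation, and where does the step stand among others of its class? The steps of one class all share one pattern of changing bonds between the same elements; in this step a carbon-carbon bond forms, a hydrogen-nitrogen bond forms, a carbon-hydrogen bond breaks and a carbon-nitrogen double bond becomes a single bond; the members are steps that start from two molecules, taken from a public data set and computed anew. Membership goes by the changing bonds and by which of them share an atom, not by what else the molecules bear; the largest member has 10 non-hydrogen atoms. The first molecule carries two carbon-nitrogen double bonds that share C7: one runs to N6, the other to a terminal nitrogen bearing one hydrogen. C7 bears nothing else. N6 also bears an amine nitrogen, which carries a methyl group and a carbon with a methyl group and a methylene end. The second molecule is methane, in which C5 carries H5 and three further hydrogens. H5 passes from C5 to N6, C5 attaches to C7, and N6-C7 drops to a single bond. At the saddle point the reacting atoms C5, H5, N6 and C7 form a ring of four atoms. In the product C7 bears the methyl group built on C5, and N6 bears the former H5. Barriers from the separated molecules, in electronic energy, in the gas phase, on geometries optimised at B3LYP-D3(BJ)/def2-SVP. This step's barrier is 73.7 kcal/mol at B3LYP/def2-SVP and 69.0 kcal/mol at B3LYP-D3(BJ)/def2-SVP: it moves by -4.7 kcal/mol. In its class, 76 steps computed alike, the same change comes to -4.4 kcal/mol in the median and to between -6.0 kcal/mol and -3.3 kcal/mol in eight of ten: this step lies inside that span. What carries over to a next step computed alike is the barrier at B3LYP/def2-SVP plus the class's median, with an allowance of 1.6 kcal/mol, as an estimate of the barrier at B3LYP-D3(BJ)/def2-SVP: it held in eight of ten or more of these steps. Taken as it is, this step's barrier at B3LYP/def2-SVP misses the one at B3LYP-D3(BJ)/def2-SVP by 4.7 kcal/mol; the class's median added gives a sum of 69.3 kcal/mol, 0.3 kcal/mol away: within the allowance. This step belongs to the 76 steps counted.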